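Bonds to make, read off `CCC[C:5]#[N+:9][S-:4].COC(=O)[C:1]#[C:8]C(F)(F)F>>CCC[c:5]1[n:9][s:4][c:1](C(=O)OC)[c:8]1C(F)(F)F`: C5-C8 and S4-C1. Nothing breaks. C5-N9 and C8-C1 are triple bonds on the left and ring bonds on the right. As drawn, from left to right, this step is a 1,3-dipolar cycloaddition of a nitrile sulfide to an alkyne.

I take the nitrile sulfide, `CCC[C:5]#[N+:9][S-:4]`, and walk along it. C5 carries the propyl chain. N9 stands between C5 and S4, with a formal plus charge on N9 and a formal minus charge on S4. So C5 and S4 are the two ends of this molecule, and both of them have to find a new partner.

Now the alkyne, `COC(=O)[C:1]#[C:8]C(F)(F)F`. C1 and C8 are its two triple-bonded carbons. C1 carries the ester group. C8 carries the trifluoromethyl group. So S4 joins the carbon with the ester group, and C5 joins the carbon with the trifluoromethyl group.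

The product is `CCC[c:5]1[n:9][s:4][c:1](C(=O)OC)[c:8]1C(F)(F)F`, and it holds a five-membered ring. I walk around that ring to check the map: C5, N9, S4, C1, C8, and back to C5. Each new bond reaches from one molecule to the other. I commit to that map and turn to the path.

The level is B3LYP-D3(BJ)/def2-SVP in the gas phase and the energies are given in electronic energy, unless something else is named; a barrier is counted from the complex of the two partners. Bond orders are Wiberg bond orders in the IAO basis.

Two gaps to watch: C5-C8 and S4-C1. 2% into the stretch of the path in which the bonds change, the electronic energy at B3LYP-D3(BJ)/def2-SVP in the gas phase stands at 8.2 kcal/mol above the complex of the two partners; C5-C8 is 2.74 Å long (bond order 0.05), S4-C1 is 2.96 Å long (0.08).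

Where does the transition state lie? The transition state comes at 27% of the stretch of the path in which the bonds change. Judged by how far the bond changes have come, the transition state is early.

How high does it stand? The calculation gives a barrier of 10.9 kcal/mol in electronic energy above the complex of the two partners at B3LYP-D3(BJ)/def2-SVP in the gas phase. Beside it I set a barrier of 12.4 kcal/mol in electronic energy above the complex of the two partners at ωB97M-V/def2-TZVP//B3LYP-D3(BJ)/def2-SVP in the gas phase.

How many stages does the path have? The path has a single stage.

Do C5-C8 and S4-C1 change together or one after the other? S4-C1 and C5-C8 are about equally far along at the transition state. C5-C8 is half changed at 51% of the stretch of the path in which the bonds change, and S4-C1 is half changed at 56% of that stretch.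

Back to the same two gaps, C5-C8 and S4-C1. 98% into the stretch of the path in which the bonds change, the electronic energy at B3LYP-D3(BJ)/def2-SVP in the gas phase stands at 53.5 kcal/mol below the complex of the two partners; C5-C8 is 1.49 Å long (bond order 1.16), S4-C1 is 1.81 Å long (1.13).

At 98% of that stretch the path is not yet at its end: the energy there lies 21.0 kcal/mol above the minimum at the product end of the path. The path as a whole has a reaction energy of -74.5 kcal/mol in electronic energy between the minima at the two ends of the path at B3LYP-D3(BJ)/def2-SVP in the gas phase. This step's reaction energy is better taken from ωB97M-V/def2-TZVP, which on the same geometries gives -82.8 kcal/mol.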